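The question is this: for the step `O=[c:4]1[o:7][n:1][c:8](-[c:6]2ccc(Cl)nc2)[o:5]1>>O=[C:4]=[O:7].Clc1cc[c:6]([N:1]=[C:8]=[O:5])cn1`, which bonds change in which sequence along the path, and how high is the barrier? The reactant holds a five-membered ring with two ring oxygens and a ring nitrogen. C4 carries an exocyclic oxygen and is bonded to O5 and O7. C8 is bonded to O5 and N1, and it carries the chloropyridine ring through C6. N1 is bonded to O7. On the right stand carbon dioxide, built from C4, O7 and the exocyclic oxygen, and an isocyanate in which N1 sits on C6 and C8 carries O5. C6-N1 forms; C6-C8, N1-O7 and C4-O5 break. The step drawn here, read from left to right, is a loss of carbon dioxide from a dioxazolone to an isocyanate (the Lossen type).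

The forecaster reasoned that N1-O7 would be the weakest link of the ring because it joined two electronegative atoms. That bond should begin to stretch early, and the loss of carbon dioxide should supply the driving force. The forecaster argued that C6-C8 could not loosen appreciably until N1 had lost its oxygen partner. It concluded that N1-O7 would change before C6-C8. The path was expected to run in two stages through one transition state: ring opening with departure of carbon dioxide, then migration of the aryl group to N1. The forecaster pictured a ring-opened transition state with the aryl shift only started. It expected that transition state to be central. The barrier should come mainly from breaking the ring, and the electron-poor aryl group should add slightly to it.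

Now to the calculation. Unless something else is named, an energy here is an electronic energy at B3LYP-D3(BJ)/def2-SVP in the gas phase, and a barrier is counted from the minimum at the reactant end of the path. By bond order is meant the Wiberg bond order in the IAO basis, by charge the IAO charge.

Where on the path does the transition state lie? The transition state comes at 38% of the stretch of the path in which the bonds change. The ring bonds N1-O7 and C4-O5 are the ones to watch, and at 38% of the stretch of the path in which the bonds change the electronic energy at B3LYP-D3(BJ)/def2-SVP in the gas phase is 41.7 kcal/mol above the minimum at the reactant end of the path, with C6-N1 at 2.16 Å (bond order 0.16), C6-C8 at 1.52 Å (0.86), N1-O7 at 1.91 Å (0.36), C4-O5 at 2.19 Å (0.17). The blind forecast that the transition state would be central holds: the four forming and breaking bonds have made 45% of their change in bond order at the transition state, on average: by that measure (under 40% early, over 60% late) it is central; where it lies on the way, in per cent of the stretch, is another measure. At the transition state, C6-C8 is less advanced than N1-O7.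

The height of this climb comes out as a barrier of 44.2 kcal/mol in electronic energy above the minimum at the reactant end of the path at ωB97M-V/def2-TZVP//B3LYP-D3(BJ)/def2-SVP in the gas phase. The path's own profile has a barrier of 41.7 kcal/mol in electronic energy above the minimum at the reactant end of the path at B3LYP-D3(BJ)/def2-SVP in the gas phase. The blind forecast of 31.0 kcal/mol for the barrier in electronic energy above the minimum at the reactant end of the path at B3LYP-D3(BJ)/def2-SVP in the gas phase came out 10.7 kcal/mol too low.

Do the bonds change together or one after the other? The blind forecast that N1-O7 would change before C6-C8 along the path holds: along the path C6-C8 lags behind N1-O7. N1-O7 reaches half of its change at 31% of the stretch of the path in which the bonds change, and C6-C8 reaches half of its change at 64% of that stretch. As for the shape of the path, the blind forecast that the path would run in two stages does not hold: the path has a single stage.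

The atom to look at now is C6, in C6-N1 and C6-C8, and at 75% of the stretch of the path in which the bonds change the electronic energy at B3LYP-D3(BJ)/def2-SVP in the gas phase is 10.7 kcal/mol above the minimum at the reactant end of the path, with C6-N1 at 1.63 Å (bond order 0.73), C6-C8 at 1.75 Å (0.34), N1-O7 at 2.49 Å (0.01), C4-O5 at 2.52 Å (0.02). At 75% of that stretch the path is not yet at its end: the energy there lies 57.6 kcal/mol above the minimum at the product end of the path. The calculation gives a reaction energy in electronic energy between the minima at the two ends of the path at B3LYP-D3(BJ)/def2-SVP in the gas phase that comes to -46.9 kcal/mol.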